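Two small molecules meet here, and the groups on their reacting atoms can be read straight from the drawing: `COc1ccc([C:6]#[CH:9])cc1.C[S:1][OH:3]>>COc1ccc(/[CH:6]=[CH:9]/[S@:1](C)=[O:3])cc1`. On the alkyne, C6 bears the aromatic ring, which carries a methoxy group opposite the alkyne, while C9 is the terminal carbon and keeps its own hydrogen. In the other molecule, S1 carries a methyl group and O3, and O3 carries H3. On the right of the arrow, C6 holds the former H3 and the ring, and C9 holds S1. The new bonds are C6-H3 and C9-S1, and O3-H3 breaks. C6-C9, drawn triple on the left, is drawn double on the right, and S1-O3 goes from single to double. As drawn, from left to right, this step is a syn addition of a sulfenic acid to an alkyne over five centres, giving the vinyl sulfoxide.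

How high is the barrier at the saddle point of this step? From which starting point is it counted? And how does the number respond to the method and the medium?

To put a number on it, read every energy as electronic energy at ωB97M-V/def2-TZVP on geometries from B3LYP-D3(BJ)/def2-SVP in the gas phase unless the sentence names something else, and every barrier as measured from the separated molecules. For this saddle point the calculation has a barrier in electronic energy above the separated molecules at ωB97M-V/def2-TZVP//B3LYP-D3(BJ)/def2-SVP in the gas phase that comes to 15.0 kcal/mol.

The two partners also form a complex, and that minimum offers another zero. Counted from there, the same saddle point stands at a barrier in electronic energy above the complex of the two partners at ωB97M-V/def2-TZVP//B3LYP-D3(BJ)/def2-SVP in the gas phase that comes to 21.5 kcal/mol. How far apart do the two zeros lie? Counted from the complex of the two partners the barrier in electronic energy at B3LYP-D3(BJ)/def2-SVP in the gas phase is 10.1 kcal/mol higher than counted from the separated molecules. One caution: in a basis of this size each partner borrows the other's basis functions once the two are close, which lowers the complex and the transition state by a few kcal/mol against the separated molecules (basis-set superposition).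

The next variable is the method, with the structures held fixed. What does each method give for the same saddle point? Keeping the structures of the saddle point and of the minima on both sides as B3LYP-D3(BJ)/def2-SVP gave them, the barrier in electronic energy above the separated molecules in the gas phase is 9.5 kcal/mol at B3LYP-D3(BJ)/def2-SVP, 15.2 kcal/mol at B3LYP/6-31G(d), 9.8 kcal/mol at B3LYP-D3(BJ)/6-31G(d), 14.7 kcal/mol at M06-2X/6-31G(d) and 15.0 kcal/mol at ωB97M-V/def2-TZVP. Taking the method that supplied the geometries as the reference, from B3LYP-D3(BJ)/def2-SVP to B3LYP/6-31G(d)//B3LYP-D3(BJ)/def2-SVP the barrier, counted from the separated molecules, rises by 5.7 kcal/mol; both barriers are in electronic energy in the gas phase. For the next method in the comparison, from B3LYP-D3(BJ)/def2-SVP to B3LYP-D3(BJ)/6-31G(d)//B3LYP-D3(BJ)/def2-SVP the barrier, counted from the separated molecules, moves by 0.3 kcal/mol, which counts as about the same; both barriers are in electronic energy in the gas phase. For the remaining one, from B3LYP-D3(BJ)/def2-SVP to M06-2X/6-31G(d)//B3LYP-D3(BJ)/def2-SVP the barrier, counted from the separated molecules, rises by 5.2 kcal/mol; both barriers are in electronic energy in the gas phase.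

The last variation is the medium, with two solvents, each treated by two continuum models. At B3LYP-D3(BJ)/def2-SVP, in electronic energy, a conductor-like polarizable continuum model of acetonitrile in place of the gas phase raises the barrier, counted from the separated molecules, by 2.7 kcal/mol, and at B3LYP-D3(BJ)/def2-SVP, in electronic energy, the SMD (solvation model based on density) continuum model of acetonitrile in place of the gas phase raises the barrier, counted from the separated molecules, by 2.3 kcal/mol. With the other solvent, at B3LYP-D3(BJ)/def2-SVP, in electronic energy, a conductor-like polarizable continuum model of toluene in place of the gas phase raises the barrier, counted from the separated molecules, by 1.6 kcal/mol, and at B3LYP-D3(BJ)/def2-SVP, in electronic energy, the SMD (solvation model based on density) continuum model of toluene in place of the gas phase raises the barrier, counted from the separated molecules, by 1.3 kcal/mol.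

Where does the step lead? The reference method has a reaction energy of -16.2 kcal/mol in electronic energy between the minima at the two ends of the path at B3LYP-D3(BJ)/def2-SVP in the gas phase. The step ends with a reaction energy of -24.4 kcal/mol in electronic energy between the minima at the two ends of the path at ωB97M-V/def2-TZVP//B3LYP-D3(BJ)/def2-SVP in the gas phase.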